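`COc1cccc([N:5]=[N+:7]=[N-:3])c1.O=C[CH:1]=[CH2:2]`

Five atoms make up the ring in which the bonds change: N5, N7 and N3 of the azide group, and C1 and C2 of the alkene. The whole step as drawn is `COc1cccc([N:5]=[N+:7]=[N-:3])c1.O=C[CH:1]=[CH2:2]>>COc1cccc([N:5]2[N:7]=[N:3][CH2:2][C@H:1]2C=O)c1`. As drawn, from left to right, this step is a 1,3-dipolar cycloaddition of an azide to an alkene.

Start with the azide `COc1cccc([N:5]=[N+:7]=[N-:3])c1`. Its chain of three nitrogens runs from N5, which is bonded to the benzene ring bearing the methoxy group, through the central N7, which carries the formal positive charge, to N3, the end atom with the formal negative charge. The alkene `[CH2:2]=[CH:1]C=O` has its carbon-carbon double bond between C1 and C2: C1 carries the carbonyl group, and C2 is the methylene end. Reading across to `COc1cccc([N:5]2[N:7]=[N:3][CH2:2][C@H:1]2C=O)c1`, two bonds form, N5-C1 and N3-C2. They close a ring of five atoms, in which N5 keeps the benzene ring and C1 keeps the carbonyl group. N5-N7 drops to a single bond. C1-C2 drops to a single bond too. The drawn ring has N7 and N3 joined by a double bond, and C1 is now a stereocentre.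

The drawing gives atoms and bonds; energies and bond orders have to come from the calculation. Unless the sentence names something else, read every energy as electronic energy at B3LYP-D3(BJ)/def2-SVP in the gas phase and every barrier as measured from the complex of the two partners. Further, the charges are IAO charges and the bond orders are of Wiberg's kind, in the IAO basis. The path has a single stage.

Where does the transition state lie? The transition state is reached at 49% of the stretch of the path in which the bonds change. Turning to N5-C1 and N3-C2, the calculation finds that the point at 49% of the stretch of the path in which the bonds change has an electronic energy at B3LYP-D3(BJ)/def2-SVP in the gas phase of 18.8 kcal/mol above the complex of the two partners, with 2.15 Å for N5-C1 (bond order 0.31), 2.01 Å for N3-C2 (0.45).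

How far have the two forming bonds come at the transition state? At the transition state the two forming bonds stand, on average, at 39% of their change in bond order; under 40% counts as early and over 60% as late, so it is early; the per cent of the stretch measures something else, the place on the way.

How high is the climb to that transition state? The calculation gives an 18.8 kcal/mol barrier in electronic energy above the complex of the two partners at B3LYP-D3(BJ)/def2-SVP in the gas phase. Beside it stands a 23.0 kcal/mol barrier in electronic energy above the complex of the two partners at ωB97M-V/def2-TZVP//B3LYP-D3(BJ)/def2-SVP in the gas phase.

Beyond the transition state, the atoms to watch are again N5 and C1, and N3 and C2. The point at 98% of the stretch of the path in which the bonds change has an electronic energy at B3LYP-D3(BJ)/def2-SVP in the gas phase of 7.0 kcal/mol below the complex of the two partners, with 1.61 Å for N5-C1 (bond order 0.87), 1.51 Å for N3-C2 (0.97). The point at 98% of that stretch is not the path's end: its energy stands 8.8 kcal/mol above the minimum at the product end of the path. The step as a whole has a -15.8 kcal/mol reaction energy in electronic energy between the minima at the two ends of the path at B3LYP-D3(BJ)/def2-SVP in the gas phase.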